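Where along its path does the saddle point of `C1CC1[C:3]1=[CH:8][CH:6]=[CH:5][C@H:2]1[SiH3:4]>>C1CC1[C:3]1=[CH:2][C@H:5]([SiH3:4])[CH:6]=[CH:8]1` lie, and does this step go with others of its class?

Start with the bonds that have to be made and broken: Si4-C5 forms and Si4-C2 breaks. The step drawn here, read from left to right, is a [1,5]-sigmatropic shift of a silyl group around a cyclopentadiene ring.

Let us walk through the reactant atom by atom. Its five-membered ring runs from C2 to C3, on to C8, C6 and C5, and back to C2. C2 is the one saturated carbon of this ring: it carries the silyl group, whose silicon is Si4, and one hydrogen. The ring's two double bonds in the reactant are C8-C3 and C5-C6, and the single bond C6-C8 links them. C3 bears the cyclopropyl group, a three-membered ring of its own, and C3 is bonded directly to C2. C5 is the other ring neighbour of C2, and it carries one hydrogen. C6 and C8 also carry one hydrogen each.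

Now read the product the same way. The five ring atoms stay joined in the same sequence, and the silyl group stands on C5, which has become the saturated carbon, with Si4 and one hydrogen on it. C2 has lost Si4 and keeps its hydrogen. The double bonds have shifted around the ring: C2-C3 rises to a double bond, and C6-C8 rises to a double bond. Meanwhile C5-C6 drops to a single bond, and C8-C3 drops to a single bond.

At the reacting atoms, then, the silyl group travels from C2 to C5, the neighbour of C2 that has a hydrogen as its one substituent. The cyclopropyl group stays on C3 throughout, and none of its own bonds is among those that change. In the reactant, the carbon bearing silicon and the carbon bearing the cyclopropyl group are direct neighbours. In the product, C2 stands between them. Silicon keeps its three hydrogens on both sides of the arrow.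

Counted from the minimum at the reactant end of the path, the energies are electronic, at B3LYP-D3(BJ)/def2-SVP in the gas phase; how far a bond has come is measured by the share made of its change in Wiberg bond order from end to end of the path. This step's barrier is 13.7 kcal/mol and its reaction energy -0.2 kcal/mol. The saddle point has Si4-C5 at 2.13 Å (bond order 0.45) and Si4-C2 at 2.15 Å (bond order 0.43).

The 152 steps of its class, computed alike, have a median of 51% for how far the two forming and breaking bonds have come at the saddle point, and eight of ten lie between 49% and 54%; here it is 50% on the mean: this step lies at the lower edge of that span, within a point of its end. These steps split at their median reaction energy, +1.4 kcal/mol: the half with the lower reaction energies has its saddle points at a median of 50%, the other half at 52%: in this class the bonds have come less far at the saddle points of the steps with the lower reaction energies; this step is of the half with the lower reaction energies. From class to class: of the 87 classes computed alike, the third whose median reaction energies are the most downhill (-107.9 kcal/mol to -31.5 kcal/mol) has its classes' saddle points at a median of 27%, the middle third 39%, the third at the uphill end (-9.5 kcal/mol to +39.7 kcal/mol) 51%; this step's class, at +1.4 kcal/mol, is of the last third; for related steps textbooks know this direction, the more downhill the earlier the saddle point, as the Hammond postulate. A next step of this step's class has 3 points to allow for around the class's median: eight of ten or more of its steps keep within that; less far the lower that next step's reaction energy.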